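The problem as it is set: the reactant `[H]/N=C(/C)[C@H](O)[C@@H](C)O` fragments into two molecules according to `[H]/N=[C:5](/C)[C@H:2](O)[C@@H:3](C)[OH:6]>>C/[CH:3]=[CH:2]/O.[H]/N=[C:5](/C)[OH:6]`. Energies are given in electronic energy at B3LYP-D3/TZVP in the gas phase, unless something else is named, and a barrier is counted from the reactant as the data set optimised it on its own. The RGD1 data set reports no path followed from this saddle point at a DFT level; it assigned the saddle point to this reaction with a trained classifier; the energies, at B3LYP-D3/TZVP, are the set's own, and the bond orders and charges are ours, at B3LYP-D3(BJ)/def2-SVP on the set's geometries. Asked for are the height of the barrier of this step and which of the two bonds C5-O6 and C2-C5 has come further at the transition state.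

The solution begins with the drawn structures. In the reactant the imine carbon C5 is bonded to C2, C2 to C3, and C3 carries the hydroxyl oxygen O6 and a methyl group. On the product side O6 sits on C5, and C2 and C3 belong to an enol. So C5-O6 forms, C2-C5 breaks, C3-O6 breaks, and C2-C3 rises to a double bond. The four reacting atoms close a ring of four atoms at the transition state, and the hydroxyl group changes carbon as a whole.

How high should such a barrier be? The forecaster reasoned that four atoms in so small a ring could not reach good overlap for breaking and forming bonds at once, so that the climb should be costly. It reasoned further that polar character would soften this: the oxygen was thought to be a good nucleophile toward the imine carbon, the methyl group on C3 should support positive character as the oxygen departs, and the nitrogen was expected to take up the electron shift. The forecaster concluded that the barrier would come out under that of a purely hydrocarbon four-centre process but above those of ordinary polar steps.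

For this case the calculation gives a 71.1 kcal/mol barrier in electronic energy at B3LYP-D3/TZVP in the gas phase (above the reactant as the data set optimised it on its own). On the barrier height: the blind forecast of 57.0 kcal/mol for the barrier in electronic energy at B3LYP-D3/TZVP in the gas phase (above the reactant as the data set optimised it on its own) lies 14.1 kcal/mol under the calculated value. The balance between the two sides comes out as a 10.8 kcal/mol reaction energy in electronic energy at B3LYP-D3/TZVP in the gas phase (between the molecules of the two sides, each as the data set optimised it on its own). For the back reaction the calculation gives a 60.4 kcal/mol reverse barrier in electronic energy at B3LYP-D3/TZVP in the gas phase (above the separate products, each as the data set optimised it on its own).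

What does the four-membered ring look like at the saddle point? The forecaster thought that the carbon-carbon cleavage was the least polar part of the event, so that this bond should be strongly stretched. It reasoned that the carbon-oxygen bond to C3 would be less extended, because the oxygen was expected to stay partly bonded on both sides as a bridge.

The calculated geometry has C5-O6 at 1.62 Å and C2-C5 at 1.77 Å and C3-O6 at 1.98 Å at the transition state. On the carbon-carbon distance: the forecast of 2.10 Å for C2-C5 is 0.33 Å longer than the calculated value. On the carbon-oxygen distance: the forecast of 1.95 Å for C3-O6 is 0.03 Å shorter than the calculated value and counts as a hit.

Distances of unlike bonds are awkward to compare directly, and the second question is one of bond orders. A word on definitions: by bond order is meant the Wiberg bond order in the IAO basis, by charge the IAO charge, at B3LYP-D3(BJ)/def2-SVP on the data set's geometries. The calculation finds C5-O6 with a bond order of 0.66 at the transition state and C2-C5 with a bond order of 0.63. For the two breaking bonds, the bond order of C3-O6 at the transition state, 0.36, is smaller than that of C2-C5, 0.63. The fourth bond of the ring appears as C2-C3 with a bond order of 1.19 at the transition state. Expressed as shares of each bond's own change, C5-O6 has made 61% of its change in bond order, and C2-C5 has made 34% of its change in bond order. For the departing oxygen, C3-O6 has made 63% of its change in bond order. As to the polar character, the charges show C5 with a charge of 0.31 e and O6 with a charge of -0.54 e. What these figures describe is the single picture at the saddle point.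

In short: a barrier of 71.1 kcal/mol in electronic energy at B3LYP-D3/TZVP in the gas phase (above the reactant as the data set optimised it on its own); C5-O6 further along than C2-C5 at the transition state.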